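In `CC(C)O/[CH:6]=[CH:8]\[CH2:1][O:5][C:7]#[N:2]>>CC(C)O[C@@H:6]([CH:8]=[CH2:1])[N:2]=[C:7]=[O:5]` an isopropoxy group sits on C6 through its oxygen, and in `CC(=O)c1ccc(/[CH:6]=[CH:8]\[CH2:1][O:5][C:7]#[N:2])cc1>>CC(=O)c1ccc([C@H:6]([CH:8]=[CH2:1])[N:2]=[C:7]=[O:5])cc1` a 4-acetylphenyl group sits on the same atom. The rest of the chain is identical in the two structures: C6 is doubly bonded to C8, C8 carries C1, and C1 carries O5, with the cyano carbon C7 and its nitrogen N2 beyond. As drawn, N2-C6 forms and O5-C1 breaks, while C1-C8 and O5-C7 rise to double bonds, N2-C7 drops from a triple to a double bond and C8-C6 drops to a single bond. The varied group stands directly on an atom that gains a bond.

What should a change at this position do? From the structures one would expect a polarized transition state, with positive charge gathering on the allyl termini C1 and C6. A group that feeds electrons into C6 should then lower the barrier. The forecaster reasoned that the isopropoxy oxygen would feed its lone pairs into C6 very effectively. Through the ring the 4-acetylphenyl group should give C6 some support as well, but the forecaster argued that the acetyl group would weaken it by pulling density out of the ring. The forecaster concluded that the isopropoxy member would have the lower barrier by a clear margin, with lone-pair donation into C6 as the main reason.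

Here the level is ωB97M-V/def2-TZVP//B3LYP-D3(BJ)/def2-SVP in the gas phase, energies are told in electronic energy and a barrier is measured from the reactant at its lowest located minimum, save where something else is named. The blind forecast that the isopropoxy member would have the lower barrier holds: the barrier in electronic energy above the reactant at its lowest located minimum at ωB97M-V/def2-TZVP//B3LYP-D3(BJ)/def2-SVP in the gas phase for the 4-acetylphenyl member, 19.7 kcal/mol, is higher than that for the isopropoxy member, 13.1 kcal/mol. On the size of the gap, the blind forecast of 5.0 kcal/mol for the gap by which the isopropoxy member would lie below the other, both barriers taken in electronic energy above the reactant at its lowest located minimum at ωB97M-V/def2-TZVP//B3LYP-D3(BJ)/def2-SVP in the gas phase, came out 1.6 kcal/mol too small, which counts as a hit. The barrier in electronic energy above the reactant at its lowest located minimum at ωB97M-V/def2-TZVP//B3LYP-D3(BJ)/def2-SVP in the gas phase of the 4-acetylphenyl member lies 6.6 kcal/mol above that of the isopropoxy member. For the method behind the geometries, the barrier in electronic energy above the reactant at its lowest located minimum at B3LYP-D3(BJ)/def2-SVP in the gas phase for the 4-acetylphenyl member, 14.9 kcal/mol, is higher than that for the isopropoxy member, 9.3 kcal/mol.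

Each transition state can now be read bond by bond. The varied group stands on C6. The bond to ask about then is N2-C6, the one that forms at that atom. Bond orders are Wiberg bond orders in the IAO basis, at B3LYP-D3(BJ)/def2-SVP. The calculation finds that N2-C6 at the transition state of the 4-acetylphenyl member, 2.54 Å, is shorter than that bond at the transition state of the isopropoxy member, 2.71 Å. As for the progress of this bond, N2-C6 has covered 9% of the way to its product bond order at the transition state of the isopropoxy member, while N2-C6 has covered 14% of the way to its product bond order at the transition state of the 4-acetylphenyl member.

Then comes O5-C1, the bond on C1 that must break. The two members are about the same in the O5-C1 distance and the share of its change in bond order that O5-C1 has made, all at the transition state. Within each member the two bonds can be set side by side. At the transition state of the isopropoxy member, N2-C6 is less advanced than O5-C1, and at the transition state of the 4-acetylphenyl member, O5-C1 is further along than N2-C6. On the path as a whole, the transition state is early in both members.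

The end point is the product, in which N2 is bonded to C6 and C1-C8 is a double bond. In the calculation, the reaction energy in electronic energy between the reactant and the product, each at its lowest located minimum at ωB97M-V/def2-TZVP//B3LYP-D3(BJ)/def2-SVP in the gas phase for the 4-acetylphenyl member, -24.9 kcal/mol, is lower than that for the isopropoxy member, -23.0 kcal/mol.

Does the N2-C6 distance at the transition state go along with the barrier in this pair?

In this pair the lower barrier in electronic energy above the reactant at its lowest located minimum at ωB97M-V/def2-TZVP//B3LYP-D3(BJ)/def2-SVP in the gas phase goes with the longer N2-C6 distance at the transition state.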